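I start with the bonds, and I put the drawings down before anything else. The first reaction: `CN(C)C(C)(C)[C:4](N)=[O:5].[H][H]>>CN(C)C(C)(C)[CH:4](N)[OH:5]`. The second reaction: `C/[CH:7]=[CH:10]/N.C[C:2](C)=[NH:8]>>C[C:2]1(C)[NH:8][C@@H:7](C)[C@@H:10]1N`.

Now the list for the hydrogen addition. Two bonds form here: C4-Ha and O5-Hb. One bond breaks: Hb-Ha. C4-O5 drops to a single bond. I commit to that list and check it against the atoms. Ha and Hb start bonded to each other and end apart, one on carbon and one on oxygen. C4 and O5 stay joined throughout. Good.

Now the list for the ring closure. Two bonds form here too: C2-C10 and N8-C7. I see no bond that breaks outright. C10-C7 drops to a single bond. C2-N8 drops to a single bond. Both old double bonds are gone in the product, and their atoms stay joined.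

Next I read the molecules. The amide has O5 double-bonded to C4, and an amino group sits on C4. The neighbouring carbon bears two methyl groups and a dimethylamino group. None of those groups enters the list of changing bonds. The other partner is plain dihydrogen, Ha bonded to Hb, with nothing else attached. In the product C4 holds four single bonds: to Ha, to O5, to the amino nitrogen and to the neighbouring carbon. O5 now bears Hb, which makes a hydroxyl group. So the carbonyl group has become a carbon with a hydroxyl group and an amino group on it. The chain stays open, and no ring appears in the drawing.

The ring closure needs the same care. The alkene partner has a carbon-carbon double bond between C7 and C10. C7 bears a methyl group and C10 bears an amino group. The other partner has a carbon-nitrogen double bond between C2 and N8. C2 bears two methyl groups, and N8 bears one hydrogen. In the product, C2, N8, C7 and C10 make a ring of four atoms. I walk round it: C2 to N8, N8 to C7, C7 to C10, C10 back to C2. N8 keeps its hydrogen and sits in the ring between C2 and C7. C7 and C10 each carry a stereo mark in the drawn product. What is there at the end that was absent at the start is the ring itself.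

Now I hold the two reactions side by side. Each drawing has a double bond between carbon and a heteroatom that ends as a single bond. Both ends of that double bond take a new bond in each drawing. In each reaction the reacting atoms form a ring of four atoms at the transition state. That ring counts C4, O5, Hb and Ha in the hydrogen addition. It counts C2, N8, C7 and C10 in the ring closure. The drawings part in plain ways too. The ring closure uses a carbon-carbon double bond where the hydrogen addition uses the single bond between two hydrogens. One product is an open chain and the other holds a ring. The groups on the carbons differ throughout.

Counting the atoms at the ends of the changing bonds, I find that one or more of the bonds that form or break in the first reaction end at a hydrogen atom, in the second reaction none does; both start from two molecules and end as one; the two are paired because their electronic barriers lie within 5.0 kcal/mol, their heavy atoms within three, they share no molecule and are not of one class.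

In the product of the hydrogen addition, Ha stands on C4 and Hb on O5. In the ring product, the methyl groups on C2 and C7 and the amino group on C10 stay where they were drawn.

The level is ωB97M-V/def2-TZVP on geometries from B3LYP-D3(BJ)/def2-SVP in the gas phase throughout; each barrier is counted from the separated molecules. A frequency calculation at B3LYP-D3(BJ)/def2-SVP gives the zero-point and thermal terms; the temperature is 298.15 K.

For the first reaction, in kcal/mol: 71.9 in electronic energy, 73.4 with zero-point energy, 71.6 as an enthalpy, 80.3 as a free energy (harmonic, 1 atm), 78.5 as a free energy (low modes after Grimme, 1 M).

The barrier of the second reaction, kind by kind, in kcal/mol: 72.7 (electronic energy), 73.1 (with zero-point energy), 72.2 (enthalpy), 86.1 (free energy, harmonic, 1 atm), 84.5 (free energy, low modes after Grimme, 1 M).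

At 298.15 K a move of the standard state from 1 atm to 1 M takes 1.9 kcal/mol (RT ln 24.46) off both free-energy barriers: two molecules become one saddle point in each reaction. Apart from the standard state, the last step moves the first reaction's barrier by +0.1 and the second's by +0.3 kcal/mol: the low modes' treatment after Grimme.

In electronic energy the two barriers lie within 1.0 kcal/mol of each other; in free energy (low modes after Grimme, 1 M) the second reaction's is the higher by 6.0 kcal/mol. Zero-point energy changes the first reaction's barrier less the second's by +1.1, the step to enthalpy by -0.9, the step to free energy by -5.2 and the last step by -0.2 kcal/mol: -5.2 kcal/mol in all, from -0.8 kcal/mol in electronic energy to -6.0 kcal/mol in free energy (low modes after Grimme, 1 M); a plus raises the first reaction's barrier against the second's. No other step moves the gap as far as the step to free energy does; that step leads in 42 of every 100 pairs of this kind (a hydrogen at the changing bonds in one reaction alone; both from two molecules to one) chosen as this one is, computed alike, in which one step leads at all; what the step to free energy gives, zero-point energy takes back in part. Going from enthalpy to free energy (harmonic, 1 atm) moves the second reaction's barrier by +13.9 and the first reaction's by +8.7 kcal/mol: the second reaction's step is the higher by 5.2 kcal/mol. The first reaction: translation +8.4, rotation +0.9, vibrations -0.6 kcal/mol: together the step of +8.7 kcal/mol from enthalpy to free energy (harmonic, 1 atm). The second reaction: translation +10.8, rotation +5.9, vibrations -2.8 kcal/mol: together the step of +13.9 kcal/mol from enthalpy to free energy (harmonic, 1 atm). From the motion of whole molecules (translation and rotation) come 7.4 kcal/mol between the two steps, and 2.2 kcal/mol of that is taken back by the vibrations; in 82 of 100 pairs of this kind in which this step leads the larger of the two differences comes from the motion of whole molecules. In this pair the two zero-point steps stand the other way round; in 67 of 100 pairs of this kind the zero-point step is the lower where a hydrogen is among the atoms whose bonds form or break; this share is counted over all pairs of the kind, and asks only which zero-point step is the lower.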